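For `[H]/N=[CH:6]/[C:1](=[N:2]/N)[NH2:7]>>N=[C:6]=[C:1]([NH:2]N)[NH2:7]`, which bonds change, and how far apart do the barriers from two kinds of calculation lie?

N2-H6 has to form and C6-H6 has to break, and both bonds belong to the one hydrogen H6 in this step. The steps of its class are taken from two public data sets and computed anew: those in which the same pattern of bonds between the same elements forms, breaks and changes in order.

Let us read the reactant from one end to the other. Its backbone holds two carbons, C6 and C1, joined by a single bond. C6 carries H6, and it has a double bond to an unlabelled nitrogen, which bears one hydrogen of its own. C1 carries the amino group of N7, and it has a double bond to N2. N2 bears no hydrogen in the reactant; its other neighbour is a second amino group, on an unlabelled nitrogen. No atom in the drawing has a formal charge.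

Now look at where H6 starts and where it ends. C6 and N2 are both bonded to C1, and neither is bonded to the other, so H6 passes between two atoms that flank C1. C1-N7 is drawn as a single bond in both structures, and the amino group stays on C1.

What is new in the product is a carbon-carbon double bond between C6 and C1, with a single bond now joining C1 to N2. C6 has lost its hydrogen and stands between two double bonds, one to C1 and one to its nitrogen. N2 now bears the former H6, beside its amino group.

Both barriers are electronic energies in the gas phase, counted from the minimum at the reactant end of the path, on geometries from B3LYP-D3(BJ)/def2-SVP. Between B3LYP/def2-SVP and B3LYP-D3(BJ)/def2-SVP this step's barrier moves by +0.3 kcal/mol: from 61.6 kcal/mol to 61.9 kcal/mol. For that change the class's median is 0.0 kcal/mol over 90 steps computed alike; eight of ten lie between -0.3 kcal/mol and +0.2 kcal/mol; this step lies over the upper end of that span. A small median move, 0.0 kcal/mol: what counts on a next step of this class computed alike is the allowance, 0.3 kcal/mol around the barrier at B3LYP/def2-SVP with the median added: it held in eight of ten or more of these steps. For this step the sum is 61.6 kcal/mol and the barrier at B3LYP-D3(BJ)/def2-SVP 61.9 kcal/mol: 0.3 kcal/mol apart, within the allowance; that allowance is the span's longer side: a step can lie beyond the nearer end of the span and within the allowance; with nothing added the two barriers lie 0.3 kcal/mol apart; this step is one of the 90 steps counted.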